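`C=C[C:1]#[N+:5][O-:6].CC[C:2]#[C:4]C(=O)OC`

Bonds to make: C1-C2 forms and O6-C4 forms. Nothing is cleaved outright in the drawings. The partners are the nitrile oxide `C=C[C:1]#[N+:5][O-:6]`, with a vinyl group on C1, and the alkyne `CC[C:2]#[C:4]C(=O)OC`, which carries an ethyl group on C2 and the methyl ester group on C4. With labels the whole thing is `C=C[C:1]#[N+:5][O-:6].CC[C:2]#[C:4]C(=O)OC>>C=C[c:1]1[n:5][o:6][c:4](C(=O)OC)[c:2]1CC`.

Reading the drawings: C1 is bonded to N5 and N5 to O6, so the nitrile oxide offers its two ends, C1 and O6, to the two alkyne carbons. C1 picks up the carbon bearing the ethyl group, O6 the carbon bearing the ester. The product `C=Cc1noc(C(=O)OC)c1CC` is a five-membered heterocycle with the vinyl, ethyl and ester groups on its three carbons. At the saddle point the reacting atoms form a ring of five atoms.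

The saddle point and the minima on both sides were optimised at B3LYP-D3(BJ)/def2-SVP in the gas phase; the other levels are single points on those geometries. Questions for later me: how high is the barrier, and by how much does the number differ when the level is changed?

Convention before any number: energies are given in electronic energy at B3LYP-D3(BJ)/def2-SVP in the gas phase, unless something else is named, and a barrier is counted from the separated molecules.

Shifts go down ahead of the barriers. Note to self that, set against B3LYP-D3(BJ)/def2-SVP, B3LYP/6-31G(d)//B3LYP-D3(BJ)/def2-SVP raises the barrier, counted from the separated molecules, by 5.4 kcal/mol, both in electronic energy in the gas phase. For the remaining level, set against B3LYP-D3(BJ)/def2-SVP, ωB97X-D/def2-TZVP//B3LYP-D3(BJ)/def2-SVP raises the barrier, counted from the separated molecules, by 6.7 kcal/mol, both in electronic energy in the gas phase.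

Now the barriers themselves, same order of levels. The starting number is a barrier of 11.9 kcal/mol in electronic energy above the separated molecules at B3LYP-D3(BJ)/def2-SVP in the gas phase. Next in the notebook stands a barrier of 17.3 kcal/mol in electronic energy above the separated molecules at B3LYP/6-31G(d)//B3LYP-D3(BJ)/def2-SVP in the gas phase. The remaining single point yields a barrier of 18.6 kcal/mol in electronic energy above the separated molecules at ωB97X-D/def2-TZVP//B3LYP-D3(BJ)/def2-SVP in the gas phase.

Reaction energies, kept apart from the barriers. What does closing the ring give back? The computed answer is a -80.4 kcal/mol reaction energy in electronic energy between the separate, relaxed molecules of the two sides at B3LYP-D3(BJ)/def2-SVP in the gas phase. The second entry is a -75.5 kcal/mol reaction energy in electronic energy between the separate, relaxed molecules of the two sides at B3LYP/6-31G(d)//B3LYP-D3(BJ)/def2-SVP in the gas phase. The third entry is a -80.5 kcal/mol reaction energy in electronic energy between the separate, relaxed molecules of the two sides at ωB97X-D/def2-TZVP//B3LYP-D3(BJ)/def2-SVP in the gas phase.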